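Let us put both partners on the board as they stand at the reactant end, every bond still as drawn. On the left we have `C1CC1[N+:9](=[CH2:8])[O-:5]`: a methylene carbon C8 doubly bonded to N9, which carries the formal positive charge and a cyclopropyl ring, and O5 on N9 with the formal negative charge. On the right we have `NC(=O)[CH:2]=[CH2:1]`: a terminal methylene C1 doubly bonded to C2, and C2 bears the primary amide group.

Now the product, `NC(=O)[C@H:2]1[CH2:8][N:9](C2CC2)[O:5][CH2:1]1`. We read round its ring: C2, C8, N9, O5, C1 and back to C2. That is a ring of five atoms, holding one nitrogen and one oxygen next to each other, with the cyclopropyl group still on N9 and the amide still on C2. Comparing the two drawings, two bonds form: C8-C2 forms, and O5-C1 forms. Within the partners, C8-N9 drops to a single bond, and C2-C1 drops to a single bond. The formal charges on N9 and O5 are gone in the product. At the transition state the reacting atoms form a ring of five atoms, and its shape is endo, with the amide carbonyl group s-cis to the reacting C2-C1 double bond.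

What do we want to know as we walk along? How do the two new bonds change relative to each other? How high is the top of the path? And where do the atoms stand near each end of the stretch in which the bonds change?

We need two conventions on the board. For anything we say about bonding, by bond order is meant the Wiberg bond order in the IAO basis, by charge the IAO charge. For the energies, the level is B3LYP-D3(BJ)/def2-SVP in the gas phase and the energies are given in electronic energy, unless something else is named; a barrier is counted from the complex of the two partners.

We stop on the reactant side and look at the two gaps, carbon to carbon and oxygen to carbon. 26% into the stretch of the path in which the bonds change, the electronic energy at B3LYP-D3(BJ)/def2-SVP in the gas phase stands at 6.9 kcal/mol above the complex of the two partners; C8-C2 is 2.48 Å long (bond order 0.14), O5-C1 is 2.22 Å long (0.20).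

Next we look at the top itself. How high is it? For the path as we are following it, the calculation gives a barrier in electronic energy above the complex of the two partners at B3LYP-D3(BJ)/def2-SVP in the gas phase that comes to 11.7 kcal/mol. Re-evaluating the energy on the same geometries yields a barrier in electronic energy above the complex of the two partners at ωB97M-V/def2-TZVP//B3LYP-D3(BJ)/def2-SVP in the gas phase that comes to 14.2 kcal/mol.

Now the question about the two ring-closing contacts. One of them joins two carbons, the other joins the oxygen of one partner to the terminal methylene of the other, and they are different kinds of bond. Do they change one after the other or not? Following the bond orders from point to point, we find that along the path O5-C1 and C8-C2 change together.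

Finally we move to the product side, where the thing to look at is how close the same two distances have come to ordinary single bonds of the five-membered ring, and where the energy stands against our zero. 96% into the stretch of the path in which the bonds change, the electronic energy at B3LYP-D3(BJ)/def2-SVP in the gas phase stands at 11.3 kcal/mol below the complex of the two partners; C8-C2 is 1.68 Å long (bond order 0.88), O5-C1 is 1.55 Å long (0.88).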